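Which bonds have to be made and broken in `c1cc(/[C:2](=[CH:3]\COC[CH:5]=[CH2:8])[CH:7]=[CH2:4])ccn1>>c1cc([C:2]2=[CH:7][CH2:4][CH2:8][C@H:5]3COC[C@@H:3]32)ccn1`?

The step drawn here, read from left to right, is an intramolecular Diels-Alder reaction.

Two bonds form, C3-C5 and C4-C8, and no bond breaks. C3-C2 drops to a single bond, C7-C4 drops to a single bond and C5-C8 drops to a single bond, while C2-C7 rises to a double bond.

What carries these atoms? The reactant is one molecule, open-chain apart from its pyridine ring. Its diene runs through C3, C2, C7 and C4, and its alkene is made up of C5 and C8. A chain of three atoms links C3 to C5: a methylene group, an ether oxygen and a second methylene group.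

What sits at each reacting atom? C2 bears a pyridine ring, joined through the ring carbon opposite the nitrogen, and no hydrogen. C3 bears one hydrogen and one end of the chain. C7 bears one hydrogen. C4 is a methylene end. C5 bears one hydrogen and the other end of the chain. C8 is a methylene end.

What is new in the product? A six-membered carbocycle holds C2, C7, C4, C8, C5 and C3, with its one double bond at C2-C7. The chain and C3-C5 close a second ring, five-membered, with the oxygen in it, and the two rings share C3-C5. C3 and C5 are now stereocentres, each with one hydrogen, and the pyridine ring stays on C2.

Barriers from the reactant at its lowest located minimum, in electronic energy, in the gas phase, on geometries optimised at B3LYP-D3(BJ)/def2-SVP. This step's barrier reads 24.9 kcal/mol at M06-2X/def2-TZVP and 25.7 kcal/mol at ωB97M-V/def2-TZVP, a move by +0.8 kcal/mol. For that change the class's median is +0.2 kcal/mol over 329 steps computed alike; eight of ten lie between -0.2 kcal/mol and +0.7 kcal/mol; this step lies over the upper end of that span. Between M06-2X/def2-TZVP and ωB97M-V/def2-TZVP the class's median move is small, +0.2 kcal/mol: on a next step of this class computed alike it is the allowance that counts: 0.5 kcal/mol around the barrier at M06-2X/def2-TZVP with the median added, as in eight of ten or more of these steps. Held against this step: the sum, 25.1 kcal/mol, lies 0.6 kcal/mol from the barrier at ωB97M-V/def2-TZVP, 25.7 kcal/mol: outside the allowance.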